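How much does the barrier of this step depend on the level of theory I pick?

Let us begin with the step as drawn: `CCC/[CH:1]=[N+:4]1/CCC(=O)[N-:7]1.C[N:5]=[CH2:6]>>CCC[C@H:1]1[N:4]2CCC(=O)[N:7]2[CH2:6][N:5]1C`. Look at the left-hand molecule. C1 carries a propyl chain and one hydrogen, and it is double-bonded to N4, which has a formal positive charge. N4 is bonded directly to N7, which has a formal negative charge. These two nitrogens sit side by side in a ring of five atoms, and a carbonyl group stands next to N7. In the partner, N5 carries a methyl group and is double-bonded to C6, a methylene end.

Now read across to the product. Two bonds form: C1-N5 and N7-C6. C1-N4 drops to a single bond, and N5-C6 drops to a single bond. C1 and C6 are now linked through N5 on one side and through N4 and N7 on the other, so a new ring closes.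

The step drawn here, read from left to right, is a 1,3-dipolar cycloaddition of an azomethine imine to an imine.

The saddle point, which has the endo shape, and the minima on both sides were optimised at B3LYP-D3(BJ)/def2-SVP. Every other level here is a single point on those geometries. Here the level is B3LYP-D3(BJ)/def2-SVP in the gas phase, energies are told in electronic energy and a barrier is measured from the separated molecules, save where something else is named.

Two questions are open. What does each other level do to the barrier of this one saddle point? And what barrier does each level give?

Let us take the shifts, one functional after another and one basis set after another. Starting with the first functional and its first basis set, from B3LYP-D3(BJ)/def2-SVP to M06-2X/6-311+G(d,p)//B3LYP-D3(BJ)/def2-SVP the barrier, counted from the separated molecules, rises by 2.9 kcal/mol; both barriers are in electronic energy in the gas phase. For that functional's second basis set, from B3LYP-D3(BJ)/def2-SVP to M06-2X/def2-TZVP//B3LYP-D3(BJ)/def2-SVP the barrier, counted from the separated molecules, rises by 5.4 kcal/mol; both barriers are in electronic energy in the gas phase.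

The second functional comes next, with the basis set of the geometry's own level: from B3LYP-D3(BJ)/def2-SVP to PBE0-D3(BJ)/def2-SVP//B3LYP-D3(BJ)/def2-SVP the barrier, counted from the separated molecules, falls by 1.8 kcal/mol; both barriers are in electronic energy in the gas phase. Its other basis set completes the round: from B3LYP-D3(BJ)/def2-SVP to PBE0-D3(BJ)/def2-TZVP//B3LYP-D3(BJ)/def2-SVP the barrier, counted from the separated molecules, rises by 2.8 kcal/mol; both barriers are in electronic energy in the gas phase.

Now for the barriers themselves, in the same order of levels. In the calculation, on the geometries optimised at B3LYP-D3(BJ)/def2-SVP, the saddle point's and those of the minima on both sides, the barrier in electronic energy above the separated molecules in the gas phase comes to 5.0 kcal/mol at B3LYP-D3(BJ)/def2-SVP, 7.9 kcal/mol at M06-2X/6-311+G(d,p), 10.4 kcal/mol at M06-2X/def2-TZVP, 3.2 kcal/mol at PBE0-D3(BJ)/def2-SVP and 7.8 kcal/mol at PBE0-D3(BJ)/def2-TZVP.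

What about the reaction energies, for the same two sides of the step? The geometry's own level assigns the step a reaction energy of -31.0 kcal/mol in electronic energy between the separate, relaxed molecules of the two sides at B3LYP-D3(BJ)/def2-SVP in the gas phase. The first functional's two single points give a reaction energy of -33.4 kcal/mol in electronic energy between the separate, relaxed molecules of the two sides at M06-2X/6-311+G(d,p)//B3LYP-D3(BJ)/def2-SVP in the gas phase and a reaction energy of -31.1 kcal/mol in electronic energy between the separate, relaxed molecules of the two sides at M06-2X/def2-TZVP//B3LYP-D3(BJ)/def2-SVP in the gas phase. The second functional's two single points give a reaction energy of -39.7 kcal/mol in electronic energy between the separate, relaxed molecules of the two sides at PBE0-D3(BJ)/def2-SVP//B3LYP-D3(BJ)/def2-SVP in the gas phase and a reaction energy of -32.1 kcal/mol in electronic energy between the separate, relaxed molecules of the two sides at PBE0-D3(BJ)/def2-TZVP//B3LYP-D3(BJ)/def2-SVP in the gas phase.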